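We begin with what the forecaster had on its side of the board: the structures, the bonds that change, the level, the medium and the question. Every number of the calculation stayed hidden from it. So let us put up what it could look at, and take our time over the drawing. On the board we write the step as drawn: `CN(C)C(=O)c1cc[c:7]([N:2]=[N+:1]=[N-:5])[n:6]c1>>CN(C)C(=O)c1cc[c:7]2[n:2][n:1][n:5][n:6]2c1`. As drawn, from left to right, this step is an azide-tetrazole ring closure.

Let us read the drawing slowly. The drawn reactant has a six-membered ring with one nitrogen in it. That nitrogen is N6, and its neighbour C7 carries the azide chain: N2 on the carbon, then N1, then N5 at the free end. The formal plus sits on N1 and the formal minus on N5. The carbon across the ring from C7 bears the dimethylamide group. The drawn product has a five-membered ring fused to the six-membered one. N6-N5 is the new bond that closes it. The other two bonds to watch are C7-N2 and N1-N5.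

What did the forecaster make of this drawing? The forecaster pictured a pericyclic closure, with the lone pair on N6 attacking N5 and the pi electrons reorganising as a set. The forecaster thought the main cost would lie in bending and turning the azide until N5 could reach N6. It reasoned that N6 would also have to give up part of its lone pair delocalisation, but this was a mistake: the lone pair of a pyridine nitrogen lies in the ring plane and is not delocalised into the pi system. The forecaster expected the dimethylamide group to make N6 a slightly poorer donor, and that should raise the barrier by a small amount. The forecaster concluded with a firm figure for the barrier and a length for the forming bond. The forecaster judged that length to lie roughly midway between the starting separation and the final bond, and it concluded that the transition state would be central.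

Now we turn to the calculation, and we take the shape of the path before anything else. The path runs in one stage.

How high is the climb from the open chain to the saddle point? What follows is electronic energy at ωB97X-D/def2-TZVP on geometries from B3LYP-D3(BJ)/def2-SVP in the gas phase wherever nothing else is named, with each barrier counted from the reactant at its lowest located minimum. We write the whole row of levels on the board, with our home level at the end. The barrier in electronic energy above the reactant at its lowest located minimum in the gas phase, always with the saddle point and the minima on both sides as optimised at B3LYP-D3(BJ)/def2-SVP, comes to 20.7 kcal/mol at B3LYP-D3(BJ)/def2-SVP, 23.8 kcal/mol at M06-2X/def2-TZVP, 21.2 kcal/mol at ωB97X-D/6-311+G(d,p), 22.1 kcal/mol at ωB97X-D/def2-SVP and 22.0 kcal/mol at ωB97X-D/def2-TZVP. The blind forecast of 23.0 kcal/mol for the barrier in electronic energy above the reactant at its lowest located minimum at ωB97X-D/def2-TZVP//B3LYP-D3(BJ)/def2-SVP in the gas phase was 1.0 kcal/mol too high, which counts as a hit.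

Where does the step end up? Between its two sides the calculation places a reaction energy of -2.3 kcal/mol in electronic energy between the separate, relaxed molecules of the two sides at ωB97X-D/def2-TZVP//B3LYP-D3(BJ)/def2-SVP in the gas phase.

We can also surround the molecule with a continuum and look at the climb again, in four settings taken one at a time. First, going from the gas phase to a conductor-like polarizable continuum model of toluene at B3LYP-D3(BJ)/def2-SVP, in electronic energy, moves the barrier, counted from the reactant at its lowest located minimum, by 0.7 kcal/mol, which counts as about the same. Next, going from the gas phase to the SMD (solvation model based on density) continuum model of toluene at B3LYP-D3(BJ)/def2-SVP, in electronic energy, lowers the barrier, counted from the reactant at its lowest located minimum, by 1.4 kcal/mol. Then, going from the gas phase to a conductor-like polarizable continuum model of acetonitrile at B3LYP-D3(BJ)/def2-SVP, in electronic energy, lowers the barrier, counted from the reactant at its lowest located minimum, by 1.3 kcal/mol. Finally, going from the gas phase to the SMD (solvation model based on density) continuum model of acetonitrile at B3LYP-D3(BJ)/def2-SVP, in electronic energy, lowers the barrier, counted from the reactant at its lowest located minimum, by 2.2 kcal/mol.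

Now to the new bond itself, starting from the finished ring. The closed ring has N6-N5 measuring 1.35 Å at the product end of the path. We step back along the path to the saddle point and find N6-N5 measuring 1.98 Å at the transition state. The forecast of 1.98 Å for N6-N5 was exactly right, which counts as a hit.

Lengths are one way of following the atoms, and charges and bond orders are two more. Before we write any of those down, the charges are IAO charges and the bond orders are of Wiberg's kind, in the IAO basis, at B3LYP-D3(BJ)/def2-SVP. For the ring nitrogen we set -0.32 e on N6 at the reactant end of the path beside -0.18 e on N6 at the transition state. For the end of the chain the board carries -0.13 e on N5 at the reactant end of the path beside -0.07 e on N5 at the transition state.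

Then come the three bonds on our list, all read at the saddle point. The optimised structure has an N6-N5 bond order of 0.45, a C7-N2 bond order of 1.19 and an N1-N5 bond order of 2.09. N6-N5 has covered 37% of the way to its product bond order. As for the look of the saddle point, the blind forecast that the transition state would be central does not hold: the transition state is early.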